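Exam question: how high is the barrier of the step `C[C:9]1=[N+:6]([O-:5])CCC1.C/[CH:1]=[CH:2]\CC#N>>C[C@:9]12CCC[N:6]1[O:5][C@H:2](CC#N)[C@@H:1]2C`, and what does "the barrier" mean for it?

On the left, C9 carries a methyl group and shares a ring with N6. N6 bears a formal positive charge and holds O5, which bears a formal negative charge. In the alkene, C1 carries a methyl group, and C2 carries a methylene group that ends in the cyano group. On the right, two bonds form, C9-C1 and O5-C2. C9-N6 drops to a single bond, and C1-C2 drops to a single bond. The step drawn here, read from left to right, is a 1,3-dipolar cycloaddition of a nitrone to an alkene. The transition state treated here has the exo shape.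

One saddle point stands behind every number that follows, so two questions are open. Which kind of energy is quoted, and from which zero is it counted?

The setting, unless another is named: electronic energy, ωB97M-V/def2-TZVP//B3LYP-D3(BJ)/def2-SVP, the gas phase, with a barrier measured from the separated molecules. The step has a barrier of 13.6 kcal/mol at ωB97M-V/def2-TZVP//B3LYP-D3(BJ)/def2-SVP in the gas phase, in electronic energy, above the separated molecules.

The other kinds of energy can now be taken in turn. Zero-point energy comes first, with a barrier of 15.5 kcal/mol at ωB97M-V/def2-TZVP//B3LYP-D3(BJ)/def2-SVP in the gas phase, in electronic energy with zero-point energy, above the separated molecules. Enthalpy comes next, with a barrier of 14.5 kcal/mol at ωB97M-V/def2-TZVP//B3LYP-D3(BJ)/def2-SVP in the gas phase, in enthalpy, above the separated molecules.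

The next quantity is the one that enters a rate constant: the difference between the transition state and the starting molecules with all thermal contributions counted in, at a stated temperature and standard state. For this step the calculation arrives at a barrier of 29.8 kcal/mol at ωB97M-V/def2-TZVP//B3LYP-D3(BJ)/def2-SVP in the gas phase, in free energy (harmonic, 1 atm), above the separated molecules. The treatment of the low modes is a further choice, and it yields a barrier of 30.0 kcal/mol at ωB97M-V/def2-TZVP//B3LYP-D3(BJ)/def2-SVP in the gas phase, in free energy (low modes after Grimme, 1 atm), above the separated molecules. A second standard state brings a barrier of 27.9 kcal/mol at ωB97M-V/def2-TZVP//B3LYP-D3(BJ)/def2-SVP in the gas phase, in free energy (harmonic, 1 M), above the separated molecules for the harmonic treatment and a barrier of 28.1 kcal/mol at ωB97M-V/def2-TZVP//B3LYP-D3(BJ)/def2-SVP in the gas phase, in free energy (low modes after Grimme, 1 M), above the separated molecules for the low-mode treatment.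

Now the starting point of the count. The alternative zero is the complex that the two partners form, the minimum at the reactant end of the path. Counted from there, the step has a barrier of 21.1 kcal/mol at ωB97M-V/def2-TZVP//B3LYP-D3(BJ)/def2-SVP in the gas phase, in electronic energy, above the complex of the two partners. Its free-energy counterpart is a barrier of 25.2 kcal/mol at ωB97M-V/def2-TZVP//B3LYP-D3(BJ)/def2-SVP in the gas phase, in free energy (harmonic, 1 atm), above the complex of the two partners. As for the gap between the two zeros, counted from the complex of the two partners the barrier in electronic energy at B3LYP-D3(BJ)/def2-SVP in the gas phase is 10.0 kcal/mol higher than counted from the separated molecules. One caution: in a basis of this size each partner borrows the other's basis functions once the two are close, which lowers the complex and the transition state by a few kcal/mol against the separated molecules (basis-set superposition).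

The step has a reaction energy of -14.6 kcal/mol at B3LYP-D3(BJ)/def2-SVP in the gas phase, in electronic energy, between the minima at the two ends of the path. The same path has a reaction energy of -22.6 kcal/mol at ωB97M-V/def2-TZVP//B3LYP-D3(BJ)/def2-SVP in the gas phase, in electronic energy, between the minima at the two ends of the path.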